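What could the forecaster see, and what not? It had the two drawn structures, the reactant `C[C:4](C)=[CH:3][O:8][C:2]#N` and the product `C[C:4](C)([C:2]#N)[CH:3]=[O:8]`, the list of the bonds that change, and the level and medium. It had no number from the calculation.

What do the structures say by themselves? In the reactant the cyano carbon C2 is bonded to O8, and O8 is bonded to C3. C3 is joined to C4 by a double bond, and C4 bears two methyl groups. In the product C2 is bonded to C4, and C3 belongs to an aldehyde group. Between the two pictures C2-O8 breaks and C4-C2 forms. C4-C3 drops to a single bond, and C3-O8 rises to a double bond. The reacting atoms C2, O8, C3 and C4 make up a ring of four atoms at the transition state.

How did the forecaster come to a barrier? The forecaster judged that a shift of this kind through four centres would have an unfavourable orbital pattern. It reasoned that the transition state should therefore draw on a separation of charge between the cyano group and the rest of the molecule. The forecaster thought that the two methyl groups would steady positive charge at C4. It reasoned that the linear cyano group could bridge both of its partners at small cost in angle. The forecaster argued that the absence of a solvent and the ring of four atoms should both add to the height.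

Where did it expect the transition state to lie? The forecaster reasoned that the product should be the more stable side, since it expected the new carbon-carbon bond and the carbonyl group to outweigh what is given up. It reasoned that this alone would push the transition state toward the reactant side. The forecaster argued that the need to separate charge and to bring C2 within reach of C4 would pull it back, so it guessed a central one. It pictured the breaking bond as stretched and the forming bond as still long, with C2 expected to stand about equally distant from both partners.

What does the saddle point look like in the calculation? It shows 1.50 Å for C2-O8 and 1.91 Å for C4-C2 at the transition state. For what comes next, by bond order is meant the Wiberg bond order in the IAO basis, by charge the IAO charge, at B3LYP-D3(BJ)/def2-SVP on the data set's geometries. The calculation gives a bond order of 0.77 for C2-O8 at the transition state and a bond order of 0.47 for C4-C2. The other two ring bonds show a bond order of 1.31 for C4-C3 and a bond order of 1.34 for C3-O8. On how far each has changed: C2-O8 has made 31% of its change in bond order, and C4-C2 has made 45% of its change in bond order. On the average of both: the two forming and breaking bonds have made 38% of their change in bond order on average. The charges come out as 0.20 e on C2, -0.08 e on C4 and -0.25 e on O8. By this measure, the forecaster's guess of positive charge at C4 does not hold.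

How high is the step? For the energies, the level is B3LYP-D3/TZVP in the gas phase and the energies are given in electronic energy, unless something else is named; a barrier is counted from the reactant as the data set optimised it on its own. The saddle point and the energies, at B3LYP-D3/TZVP, come from the RGD1 data set, which assigned the saddle point to this reaction with a trained classifier and reports no path followed from it at a DFT level; ours, on the data set's geometries, are the bond orders and charges, at B3LYP-D3(BJ)/def2-SVP. The data set lists this step in the opposite direction: the side told here as the reactant is the one that it lists as the product, and the barrier told here is counted from the data set's own energies of the saddle point and of that side. The calculation gives a barrier of 66.0 kcal/mol in electronic energy at B3LYP-D3/TZVP in the gas phase (above the reactant as the data set optimised it on its own). Between the two sides it gives a reaction energy of -22.6 kcal/mol in electronic energy at B3LYP-D3/TZVP in the gas phase (between the molecules of the two sides, each as the data set optimised it on its own). The way back has a reverse barrier of 88.5 kcal/mol in electronic energy at B3LYP-D3/TZVP in the gas phase (above the product as the data set optimised it on its own).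

What became of each item? On the height: the blind forecast of 35.0 kcal/mol for the barrier in electronic energy at B3LYP-D3/TZVP in the gas phase (above the reactant as the data set optimised it on its own) was 31.0 kcal/mol too low. On the place of the saddle point: the blind forecast that the transition state would be central does not hold: the saddle point is early. On the breaking bond: the blind forecast of 1.90 Å for C2-O8 at the transition state was 0.40 Å too long. On the forming bond: the forecast of 2.10 Å for C4-C2 was 0.19 Å too long.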